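`COC/[CH:7]=[CH:3]/[CH:5]=[CH2:9].c1coc([CH:6]=[O:1])n1`

The ring in which the bonds change at the saddle point of this step has six atoms, C9, C5, C3, C7, O1 and C6, and they come from the two molecules of this reaction: `COC/[CH:7]=[CH:3]/[CH:5]=[CH2:9].c1coc([CH:6]=[O:1])n1>>COC[C@@H:7]1[CH:3]=[CH:5][CH2:9][C@@H:6](c2ncco2)[O:1]1`. The step drawn here, read from left to right, is a hetero-Diels-Alder reaction of a diene with a heterodienophile.

The diene `[CH2:9]=[CH:5]/[CH:3]=[CH:7]/COC` carries a methoxymethyl group on C7, and its other end, C9, is a methylene end. The aldehyde `[O:1]=[CH:6]c1ncco1` holds its carbonyl group, C6 and O1, on a five-membered ring with oxygen and nitrogen in it. Reading the drawing, C9-C6 forms and C7-O1 forms, and these two new bonds close a ring. C6-O1 drops to a single bond. C5-C3 rises to a double bond, and C9-C5 and C3-C7 each drop to a single bond.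

The saddle point of this step is exo. It was optimised, as were the minima on both sides, at B3LYP-D3(BJ)/def2-SVP, and every other level discussed here is a single point on those geometries. How high is the barrier at each of these levels? How large is the reaction energy at each? And how far does each barrier differ from the one at the geometry's own level?

Here the level is B3LYP-D3(BJ)/def2-SVP in the gas phase, energies are told in electronic energy and a barrier is measured from the separated molecules, save where something else is named. The geometry's own level yields a barrier of 15.1 kcal/mol at B3LYP-D3(BJ)/def2-SVP in the gas phase, in electronic energy, above the separated molecules. The next single point gives a barrier of 13.6 kcal/mol at PBE0-D3(BJ)/def2-SVP//B3LYP-D3(BJ)/def2-SVP in the gas phase, in electronic energy, above the separated molecules. With the basis set changed, the calculation arrives at a barrier of 17.1 kcal/mol at PBE0-D3(BJ)/def2-TZVP//B3LYP-D3(BJ)/def2-SVP in the gas phase, in electronic energy, above the separated molecules. A further level brings a barrier of 17.1 kcal/mol at M06-2X/6-31G(d)//B3LYP-D3(BJ)/def2-SVP in the gas phase, in electronic energy, above the separated molecules. The series continues with a barrier of 22.9 kcal/mol at ωB97X-D/def2-TZVP//B3LYP-D3(BJ)/def2-SVP in the gas phase, in electronic energy, above the separated molecules. It closes with a barrier of 20.9 kcal/mol at ωB97M-V/def2-TZVP//B3LYP-D3(BJ)/def2-SVP in the gas phase, in electronic energy, above the separated molecules.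

Now the two sides of the reaction, with the levels in the same order. The geometry's own level assigns the step a reaction energy of -27.3 kcal/mol at B3LYP-D3(BJ)/def2-SVP in the gas phase, in electronic energy, between the separate, relaxed molecules of the two sides. The next single point yields a reaction energy of -36.0 kcal/mol at PBE0-D3(BJ)/def2-SVP//B3LYP-D3(BJ)/def2-SVP in the gas phase, in electronic energy, between the separate, relaxed molecules of the two sides. With the basis set changed, the step comes out with a reaction energy of -29.9 kcal/mol at PBE0-D3(BJ)/def2-TZVP//B3LYP-D3(BJ)/def2-SVP in the gas phase, in electronic energy, between the separate, relaxed molecules of the two sides. The following level gives a reaction energy of -35.3 kcal/mol at M06-2X/6-31G(d)//B3LYP-D3(BJ)/def2-SVP in the gas phase, in electronic energy, between the separate, relaxed molecules of the two sides. After it stands a reaction energy of -26.8 kcal/mol at ωB97X-D/def2-TZVP//B3LYP-D3(BJ)/def2-SVP in the gas phase, in electronic energy, between the separate, relaxed molecules of the two sides. The series ends with a reaction energy of -29.8 kcal/mol at ωB97M-V/def2-TZVP//B3LYP-D3(BJ)/def2-SVP in the gas phase, in electronic energy, between the separate, relaxed molecules of the two sides.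

What remains is the distance of each single point from the geometry's own level, again in this order. To begin with, going from B3LYP-D3(BJ)/def2-SVP to PBE0-D3(BJ)/def2-SVP//B3LYP-D3(BJ)/def2-SVP, in electronic energy in the gas phase, lowers the barrier, counted from the separated molecules, by 1.5 kcal/mol. On the other basis set, going from B3LYP-D3(BJ)/def2-SVP to PBE0-D3(BJ)/def2-TZVP//B3LYP-D3(BJ)/def2-SVP, in electronic energy in the gas phase, raises the barrier, counted from the separated molecules, by 2.0 kcal/mol. For the following level, going from B3LYP-D3(BJ)/def2-SVP to M06-2X/6-31G(d)//B3LYP-D3(BJ)/def2-SVP, in electronic energy in the gas phase, raises the barrier, counted from the separated molecules, by 2.0 kcal/mol. Next in the series, going from B3LYP-D3(BJ)/def2-SVP to ωB97X-D/def2-TZVP//B3LYP-D3(BJ)/def2-SVP, in electronic energy in the gas phase, raises the barrier, counted from the separated molecules, by 7.8 kcal/mol. Finally, going from B3LYP-D3(BJ)/def2-SVP to ωB97M-V/def2-TZVP//B3LYP-D3(BJ)/def2-SVP, in electronic energy in the gas phase, raises the barrier, counted from the separated molecules, by 5.8 kcal/mol.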